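How high is the barrier in this step? I draw it out: `Cc1ccoc1C(=O)N(C[CH:4]=[CH2:1])c1c(F)c(F)c(N2C(=O)c3cccc(Cl)c3C2=O)c(F)[c:7]1>>Cc1ccoc1C(=O)N1C[CH:4][CH2:1][c:7]2c(F)c(N3C(=O)c4cccc(Cl)c4C3=O)c(F)c(F)c21`. Read left to right, the step is a six-membered ring closure by an aryl radical onto an allyl group.

I begin with the atoms. C7 is the radical carbon on the benzene ring. One neighbour of C7 bears the amide nitrogen, the other a fluorine. The same ring carries three fluorines in all and a chlorinated imide group. The amide nitrogen also holds the allyl group. Its terminal methylene is C1, its inner carbon C4. The amide carbonyl links to a methylfuran ring.

Now the bonds. C1-C7 forms. C1-C4 drops to a single bond. Nothing breaks as drawn. In the product, the radical sits on C4.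

Two questions next. How far apart are C1 and C7 at the transition state? What does the double bond look like there? The optimised structure shows C1-C7 measuring 2.42 Å at the transition state, with C1-C4 measuring 1.34 Å in the transition structure. Beside that I set a C1-C4 distance of 1.33 Å at the reactant end. The other picture holds a C1-C7 distance of 1.51 Å at the product end of the path, with C1-C4 at 1.49 Å at the product end.

I turn to the height. For the energies, barriers start from the reactant-side minimum, in gas-phase electronic energy. Both geometries and energies are those of OrbMol v2, which is a neural network potential. So what is the number for this closure? The computation yields a barrier of 1.2 kcal/mol. Where does the step finish? It closes with a reaction energy of -43.4 kcal/mol, between the two end minima. One initial conformer lies behind the barrier. The potential was built to copy ωB97M-V/def2-TZVPD.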